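I start with what sits on the atoms that have to react. In the nitrone `COC(=O)C[N+:3](=[CH2:4])[O-:2]`, C4 is a bare methylene end, double-bonded to N3 and carrying two hydrogens. N3 holds the formal positive charge and O2 the formal negative one. The third group on N3 is a methylene arm that leads to a methyl ester, and that ester stands outside the bonds drawn as changing. The other partner, `CC[C:7]#[CH:5]`, is a terminal alkyne: C5 carries one hydrogen, C7 carries an ethyl group, and the two share a triple bond.

The drawing on the product side is `CC[C:7]1=[CH:5][CH2:4][N:3](CC(=O)OC)[O:2]1`. Two new bonds form, C4-C5 and O2-C7, and they tie the two molecules into a ring of five atoms. C4-N3 drops to a single bond, and C5-C7 is drawn double in the ring. The formal charges on N3 and O2 are gone from this drawing. In the ring, the ethyl group stands on C7, right next to O2, and C5 keeps its hydrogen. C4 keeps its two hydrogens, and N3 keeps the arm with the ester.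

The step drawn here, read from left to right, is a 1,3-dipolar cycloaddition of a nitrone to an alkyne.

Now to the calculation. The setting, unless another is named: electronic energy, B3LYP-D3(BJ)/def2-SVP, the gas phase, with a barrier measured from the complex of the two partners. Bond orders are Wiberg bond orders in the IAO basis and charges are IAO charges. The path has a single stage.

Where does the transition state lie? The transition state lies at 37% of the stretch of the path in which the bonds change. Look there at C4 and C5, and at O2 and C7: at 37% of the stretch of the path in which the bonds change, the electronic energy at B3LYP-D3(BJ)/def2-SVP in the gas phase is 12.3 kcal/mol above the complex of the two partners, with C4-C5 at 2.19 Å (bond order 0.34), O2-C7 at 2.19 Å (0.27).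

How high is the climb a chemist has to pay for? It comes out as a barrier of 12.3 kcal/mol above the complex of the two partners, in electronic energy at B3LYP-D3(BJ)/def2-SVP in the gas phase, with a barrier of 15.4 kcal/mol above the complex of the two partners, in electronic energy at ωB97M-V/def2-TZVP//B3LYP-D3(BJ)/def2-SVP in the gas phase beside it.

How far have the two forming bonds come at the transition state? Early or late is judged here by the bond orders: on average the two forming bonds have come 29% of their way at the transition state (early under 40%, late over 60%), which makes it early; the place on the way, in per cent of the stretch, is a second measure.

Take C4-C5 and O2-C7 once more, now with the ring drawn in mind: at 99% of the stretch of the path in which the bonds change, the electronic energy at B3LYP-D3(BJ)/def2-SVP in the gas phase is 37.7 kcal/mol below the complex of the two partners, with C4-C5 at 1.54 Å (bond order 0.99), O2-C7 at 1.47 Å (0.95).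

The path goes on beyond the point at 99% of that stretch: the energy there is still 10.2 kcal/mol above the minimum at the product end of the path. The step as a whole carries a -47.9 kcal/mol reaction energy between the minima at the two ends of the path, in electronic energy at B3LYP-D3(BJ)/def2-SVP in the gas phase.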